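On seeing `c1cc2cccc(c2c(c1)Oc1c2c(ccc1)C(=O)CC[C@H]2[OH:3])O.O=[C:7]([n+:1]1ccc(cc1)N1CCCC1)C(C)C.[O-:8]C(C)=O>>O(c1cccc2c1[C@@H](CCC2=O)[O:3][C:7](=O)C(C)C)c1cccc2c1c(O)ccc2.[OH:8]C(C)=O.C1CN(CC1)c1cc[n:1]cc1` the forecaster thought of a tight ion pair. It reasoned that acetate would lie against the hydroxyl group and the cationic ring in the gas phase, and that this pairing would strongly stabilise the reactants. The forecaster argued that the pyrrolidine ring should spread the positive charge and make C7 less electrophilic. The branched acyl group and the secondary alcohol should each add a further cost. Against this, the forecaster expected acetate to be a very strong base in the gas phase. Neutralising the charges should supply a powerful driving force. The forecaster pictured one transition state of tetrahedral look, with the proton transfer well advanced. The forming O3-C7 bond should be long beside a finished ester bond. O3-H3 should be clearly stretched, with the proton shared between the two oxygens. The forecaster concluded that the cost of breaking up the ion pair should be set against the high reactivity of both partners, and that this balance should fix its barrier.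

As drawn, the step is an acyl transfer from an acyl pyridinium ion to an alcohol, with a carboxylate taking the proton. In the reactants C7 is bonded to N1 of the cationic ring and O3 carries H3. In the products O3 is bonded to C7, the former H3 is bonded to O8, and N1 belongs to a neutral pyridine ring.

What has to be known before anything else? How large is the barrier? The source of both geometries and energies is OrbMol v2, which is a neural network potential. The potential aims to copy ωB97M-V/def2-TZVPD. The electronic energies were corrected by a small network taught on similar steps at the potential's target DFT level. The measure is gas-phase electronic energy, from the minimum at the start of the path; in that minimum the molecules lie together as one complex. The climb comes out as a barrier of 3.7 kcal/mol. The blind forecast of 11.0 kcal/mol for the barrier lay 7.3 kcal/mol too high. The step as a whole comes with a reaction energy of -13.3 kcal/mol, between the two end minima, with the products together as one complex. The start is one located arrangement of the partners, in one conformer, which need not be the lowest.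

Next, what has happened to the bond that must break? The optimised structures have C7-N1 at 1.48 Å at the start of the path and C7-N1 at 1.53 Å at the saddle point. GFN2-xTB gave the Wiberg bond orders. Its electron count is given by C7-N1 with a bond order of 0.83 at the saddle.

Where does H3 stand against O8? Here one finds H3-O8 measuring 1.20 Å in the transition state and H3-O8 with a bond order of 0.44. The comparison value is H3-O8 at 0.98 Å at the product end.

How much of the new ester bond is present? The calculation reports O3-C7 with a bond order of 0.33 in the transition state. For its length, the two structures offer O3-C7 at 1.37 Å in the path's last minimum and O3-C7 at 1.95 Å in the transition structure. The forecast of 1.70 Å for O3-C7 lay 0.25 Å too short.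

That leaves the bond between oxygen and hydrogen on the alcohol. Its strength appears as O3-H3 with a bond order of 0.39. The computed geometries give an O3-H3 distance of 1.02 Å at the start of the path and O3-H3 at 1.21 Å at the saddle point. The guess of 1.25 Å for O3-H3 ended up 0.04 Å too long. Zero-point energy is missing from the electronic energies, while a hydrogen moves in this step. At the end of this path the pyridine has left the carbon; a shallow tetrahedral adduct on the way is not ruled out at the reference level.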